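Let us start with what stands on the reacting atoms. In `C=CC[N+:2](=[CH2:7])[O-:1]` the oxygen O1 carries the formal negative charge, N2 the positive one, and C7 is a bare methylene end; the allyl group hangs on N2. In `[CH2:9]=[CH:8]C(F)(F)C(F)(F)F` the carbon C8 bears the pentafluoroethyl group, and C9 is the unsubstituted methylene end of the alkene. To reach `C=CC[N:2]1[CH2:7][C@@H:8](C(F)(F)C(F)(F)F)[CH2:9][O:1]1`, C7-C8 forms and O1-C9 forms, while C7-N2 drops to a single bond and C8-C9 drops to a single bond. The product is a ring of five atoms holding O1, N2, C7, C8 and C9.

What would one say from the structures alone? The forecaster reasoned that the fluorinated group should make the alkene a willing partner for the open carbon end of the dipole. It reasoned that the same group would get in the way of the allyl group, so that the barrier should lie somewhat above that of an unencumbered addition of this type. For the reaction energy, the forecaster argued that two pi bonds would be traded for two sigma bonds in an easy ring. It expected the loss of the dipole's charge-separated stabilisation to temper the gain, and it thought that the fluorinated group would add nothing much either way.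

Now we need an energy, and a convention for it: energies are given in electronic energy at ωB97M-V/def2-TZVP//B3LYP-D3(BJ)/def2-SVP in the gas phase, unless something else is named, and a barrier is counted from the separated molecules. For this saddle point the calculation finds a barrier of 8.0 kcal/mol in electronic energy above the separated molecules at ωB97M-V/def2-TZVP//B3LYP-D3(BJ)/def2-SVP in the gas phase. On the height of the climb, the blind forecast of 15.5 kcal/mol for the barrier in electronic energy above the separated molecules at ωB97M-V/def2-TZVP//B3LYP-D3(BJ)/def2-SVP in the gas phase came out 7.5 kcal/mol too high. The product side comes with a -36.2 kcal/mol reaction energy in electronic energy between the separate, relaxed molecules of the two sides at ωB97M-V/def2-TZVP//B3LYP-D3(BJ)/def2-SVP in the gas phase. The blind forecast of -23.0 kcal/mol for the reaction energy in electronic energy between the separate, relaxed molecules of the two sides at ωB97M-V/def2-TZVP//B3LYP-D3(BJ)/def2-SVP in the gas phase came out 13.2 kcal/mol too high.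

That was one way of quoting the barrier, and we can walk through the others. With the vibrational ground level included, going from electronic energy to electronic energy with zero-point energy at B3LYP-D3(BJ)/def2-SVP in the gas phase raises the barrier, counted from the separated molecules, by 1.6 kcal/mol. Next, going from electronic energy to enthalpy at B3LYP-D3(BJ)/def2-SVP in the gas phase moves the barrier, counted from the separated molecules, by 0.9 kcal/mol, which counts as about the same.

The free energy of activation is the difference in free energy between the saddle point and the starting molecules, thermal and entropic terms included, and it is the quantity that enters a rate expression.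

Here, going from electronic energy to free energy (harmonic, 1 atm) at B3LYP-D3(BJ)/def2-SVP in the gas phase raises the barrier, counted from the separated molecules, by 14.8 kcal/mol. At the standard pressure we then have a barrier of 22.8 kcal/mol in free energy (harmonic, 1 atm) above the separated molecules at ωB97M-V/def2-TZVP//B3LYP-D3(BJ)/def2-SVP in the gas phase. Treating the low modes differently, we get a barrier of 23.6 kcal/mol in free energy (low modes after Grimme, 1 atm) above the separated molecules at ωB97M-V/def2-TZVP//B3LYP-D3(BJ)/def2-SVP in the gas phase. Changing the standard state of the harmonic value leaves us with a barrier of 20.9 kcal/mol in free energy (harmonic, 1 M) above the separated molecules at ωB97M-V/def2-TZVP//B3LYP-D3(BJ)/def2-SVP in the gas phase.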